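In `COC(OC)c1ccc[c:3]([N+:8]#[C-:2])c1>>COC(OC)c1ccc[c:3]([C:2]#[N:8])c1`, one bond has to be made, C3-C2, and one has to be broken, C3-N8.

The step drawn here, read from left to right, is a rearrangement of an isocyanide to a nitrile.

What is the reactant? It is a benzene ring with two substituents. The ring has six carbons, two of them substituted and four bearing hydrogen. One substituted ring carbon carries a side-chain carbon with one hydrogen and two methoxy groups. The other substituted ring carbon is C3. One ring carbon bearing hydrogen stands between these two, which places the substituents meta to each other.

What sits at the reacting atoms? C3 is a ring carbon, bound to its two ring neighbours and to N8, and both of those neighbours bear hydrogen. N8 is bound to C3 and, by a triple bond, to C2, and it carries a formal positive charge. C2 is the end atom of the substituent: it carries a formal negative charge and bears nothing beyond N8.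

Which parts of the molecule stand outside the change? The two methoxy groups, the side-chain carbon that holds them and the ring bonds are drawn alike on both sides of the arrow. Neither of the two listed bonds touches them.

What is new in the product? The new bond is C3-C2, and C3 now bears C2 in place of N8. C2 is bound to C3 and, by a triple bond, to N8. N8 is now the end atom, and the drawn cyano group carries no formal charges.

Electronic energies in the gas phase, barriers from the reactant at its lowest located minimum; both levels on geometries from B3LYP-D3(BJ)/def2-SVP. At B3LYP-D3(BJ)/def2-SVP this step's barrier is 42.1 kcal/mol, at B3LYP-D3(BJ)/def2-TZVP 39.3 kcal/mol: a move by -2.8 kcal/mol. In its class, 192 steps computed alike, the same change comes to -2.8 kcal/mol in the median and to between -3.4 kcal/mol and -2.5 kcal/mol in eight of ten: this step lies inside that span. For a next step of this class computed alike: add the class's median to the barrier at B3LYP-D3(BJ)/def2-SVP and allow for 0.6 kcal/mol: so near the sum came to the barrier at B3LYP-D3(BJ)/def2-TZVP in eight of ten or more of these steps. For this step too the sum came within the allowance: 39.3 kcal/mol, 0.0 kcal/mol from its barrier at B3LYP-D3(BJ)/def2-TZVP.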